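Notes to self on `C=[CH:6][O:5][NH:2][CH2:3][OH:8]>>[O-:5][NH+:2]=[CH2:3].C=[CH:6][OH:8]`. Start with what the drawing of `C=[CH:6][O:5][NH:2][CH2:3][OH:8]` shows. N2 sits in the middle, carrying one hydrogen, with O5 on one side and the methylene carbon C3 on the other. O5 is tied to the vinyl carbon C6, which is the inner carbon of the alkene. C3 carries the hydroxyl oxygen O8. Counting along the chain, C6, O5, N2, C3 and O8 follow one another, and the two ends of that chain, C6 and O8, are unbonded in the reactant.

The products are `[O-:5][NH+:2]=[CH2:3]` and `C=[CH:6][OH:8]`. O8 keeps its hydrogen and ends up on the vinyl carbon, so C6-O8 forms. The bond C3-O8 breaks, and C6-O5 breaks too. What is left of the middle is drawn with a formal negative charge on O5 and a formal positive charge on N2, and C3-N2 rises to a double bond. In effect the hydroxyl group trades places with O5 on the vinyl carbon. At the saddle point the reacting atoms form a ring of five atoms.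

For the bookkeeping, the level is B3LYP-D3(BJ)/def2-SVP in the gas phase and the energies are given in electronic energy, unless something else is named; a barrier is counted from the minimum at the reactant end of the path. The saddle point and the minima on both sides were optimised there, and each of the other levels is a single point on those geometries.

Questions to carry along: how high is the barrier for this exchange on C6, and by how much does the number differ when the level is changed?

The shifts come before the barriers. Leaving out the dispersion term, set against B3LYP-D3(BJ)/def2-SVP, B3LYP/def2-SVP//B3LYP-D3(BJ)/def2-SVP moves the barrier, counted from the minimum at the reactant end of the path, by 0.5 kcal/mol, which counts as about the same, both in electronic energy in the gas phase. For the next level, set against B3LYP-D3(BJ)/def2-SVP, M06-2X/def2-TZVP//B3LYP-D3(BJ)/def2-SVP raises the barrier, counted from the minimum at the reactant end of the path, by 1.9 kcal/mol, both in electronic energy in the gas phase. For the remaining one, set against B3LYP-D3(BJ)/def2-SVP, ωB97M-V/def2-TZVP//B3LYP-D3(BJ)/def2-SVP moves the barrier, counted from the minimum at the reactant end of the path, by 0.8 kcal/mol, which counts as about the same, both in electronic energy in the gas phase.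

Now the barriers themselves, same order of levels: with the saddle point and the minima on both sides kept as optimised at B3LYP-D3(BJ)/def2-SVP, the barrier in electronic energy above the minimum at the reactant end of the path in the gas phase comes to 70.5 kcal/mol at B3LYP-D3(BJ)/def2-SVP, 70.9 kcal/mol at B3LYP/def2-SVP, 72.4 kcal/mol at M06-2X/def2-TZVP and 69.7 kcal/mol at ωB97M-V/def2-TZVP.

What does the step cost or return between its two end minima? At the geometry's own level the calculation finds a reaction energy of 7.3 kcal/mol in electronic energy between the minima at the two ends of the path at B3LYP-D3(BJ)/def2-SVP in the gas phase. The single points yield a reaction energy of 5.9 kcal/mol in electronic energy between the minima at the two ends of the path at B3LYP/def2-SVP//B3LYP-D3(BJ)/def2-SVP in the gas phase. Next comes a reaction energy of 12.3 kcal/mol in electronic energy between the minima at the two ends of the path at M06-2X/def2-TZVP//B3LYP-D3(BJ)/def2-SVP in the gas phase. The remaining value is a reaction energy of 11.0 kcal/mol in electronic energy between the minima at the two ends of the path at ωB97M-V/def2-TZVP//B3LYP-D3(BJ)/def2-SVP in the gas phase.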